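Look first at what is drawn. The diene `[CH2:8]=[CH:1][C:4](=[CH2:6])Br` carries its bromine on C4, an inner diene carbon, with the methylene end C6 right beside it and the other methylene end C8 attached to C1. The aldehyde `CN(C)C(=O)C[CH:9]=[O:7]` has a methylene on its carbonyl carbon C9, and that methylene holds the dimethylcarbamoyl group. In `COCC[CH:9]=[O:7]` the same methylene holds a methoxymethyl group. The change sits one carbon away from C9, on an atom that forms no new bond.

The whole step is `Br[C:4]([CH:1]=[CH2:8])=[CH2:6].CN(C)C(=O)C[CH:9]=[O:7]>>CN(C)C(=O)C[C@H:9]1[CH2:8][CH:1]=[C:4](Br)[CH2:6][O:7]1`. Two bonds form, C8-C9 and C6-O7. C1-C4 rises to a double bond, and C8-C1, C4-C6 and C9-O7 each drop to a single bond. The product `CN(C)C(=O)C[C@H:9]1[CH2:8][CH:1]=[C:4](Br)[CH2:6][O:7]1` is a ring of six atoms, with the bromine still on C4.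

The forecaster reasoned that the amide carbonyl would draw electron density out of the aldehyde through the methylene and would make it a better acceptor toward the diene. The forecaster judged the ether oxygen of the methoxymethyl group to be a weaker inductive pull. The forecaster expected the dimethylcarbamoyl member to have the lower barrier. It also expected the intervening methylene to keep the gap from being large.

Here the level is ωB97M-V/def2-TZVP//B3LYP-D3(BJ)/def2-SVP in the gas phase, energies are told in electronic energy and a barrier is measured from the separated molecules, save where something else is named. The blind forecast that the dimethylcarbamoyl member would have the lower barrier holds: the barrier in electronic energy above the separated molecules at ωB97M-V/def2-TZVP//B3LYP-D3(BJ)/def2-SVP in the gas phase for the methoxymethyl member, 26.6 kcal/mol, is higher than that for the dimethylcarbamoyl member, 25.3 kcal/mol. For the size of the gap, the barrier in electronic energy above the separated molecules at ωB97M-V/def2-TZVP//B3LYP-D3(BJ)/def2-SVP in the gas phase of the methoxymethyl member lies 1.3 kcal/mol above that of the dimethylcarbamoyl member. The blind forecast of 2.0 kcal/mol for the gap by which the dimethylcarbamoyl member would lie below the other, both barriers taken in electronic energy above the separated molecules at ωB97M-V/def2-TZVP//B3LYP-D3(BJ)/def2-SVP in the gas phase, came out 0.7 kcal/mol too large, which counts as a hit.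

Now for the transition states. C9 carries the side chain and belongs to the new bond C8-C9, and O7 belongs to the new bond C6-O7. The charges are IAO charges and the bond orders are of Wiberg's kind, in the IAO basis, at B3LYP-D3(BJ)/def2-SVP. The two members are about the same in the mean share of their change in bond order that the two forming bonds have made, the charge on C8, the charge on C6, the charge on C9, the charge on O7 and the synchronicity, all at the transition state. For where each saddle point stands on the path, the transition state is central in both members.

With the ring closed, the reaction energy in electronic energy between the separate, relaxed molecules of the two sides at ωB97M-V/def2-TZVP//B3LYP-D3(BJ)/def2-SVP in the gas phase for the dimethylcarbamoyl member, -29.5 kcal/mol, and that for the methoxymethyl member, -29.5 kcal/mol, are about the same. For the pair of barriers at the level of the geometries, the barrier in electronic energy above the separated molecules at B3LYP-D3(BJ)/def2-SVP in the gas phase for the methoxymethyl member, 21.4 kcal/mol, is higher than that for the dimethylcarbamoyl member, 19.7 kcal/mol.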